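`CC(=O)[C:2]#[N+:7][O-:8].C1CC1[CH:5]=[CH2:6]`

Five atoms carry the whole change at the saddle point: C2, N7 and O8 of `CC(=O)C#[N+][O-]` and C5 and C6 of `C=CC1CC1`, which there form a ring of five reacting atoms. In `CC(=O)[C:2]#[N+:7][O-:8]` the carbon C2 bears an acetyl group and is drawn with a triple bond to N7, which holds a formal positive charge; O8 at the end of the chain holds the formal negative charge. In `C1CC1[CH:5]=[CH2:6]` the carbon C5 bears the cyclopropyl ring and C6 is the unsubstituted methylene end. The labelled equation is `CC(=O)[C:2]#[N+:7][O-:8].C1CC1[CH:5]=[CH2:6]>>CC(=O)[C:2]1=[N:7][O:8][CH2:6][C@H:5]1C1CC1`. Two bonds form: C2-C5 forms, and O8-C6 forms. Within the partners, C2-N7 drops to a double bond and C5-C6 drops to a single bond. The product `CC(=O)[C:2]1=[N:7][O:8][CH2:6][C@H:5]1C1CC1` has lost both formal charges, and C5, with four different neighbours, is now a stereocentre that carries the cyclopropyl ring next to the acetyl-bearing C2.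

The saddle point and the minima on both sides were optimised at B3LYP-D3(BJ)/def2-SVP in the gas phase; every other level enters as a single point on those structures. How high is the barrier at the level of the geometries, and what does each of the other levels make of the same saddle point? How does the reaction energy come out at each level? A convention is needed for all energies: barriers are counted from the separated molecules; unless something else is named they are given in electronic energy, in the gas phase, at B3LYP-D3(BJ)/def2-SVP.

For the barriers, keeping the structures of the saddle point and of the minima on both sides as B3LYP-D3(BJ)/def2-SVP gave them, the barrier in electronic energy above the separated molecules in the gas phase is 6.5 kcal/mol at B3LYP-D3(BJ)/def2-SVP, 4.7 kcal/mol at B3LYP-D3(BJ)/6-31G(d), 9.1 kcal/mol at PBE0-D3(BJ)/def2-TZVP, 11.5 kcal/mol at ωB97M-V/def2-TZVP, 11.4 kcal/mol at ωB97X-D/6-311+G(d,p) and 10.5 kcal/mol at ωB97X-D/def2-SVP.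

The reaction energies are taken in the same order of levels. The optimisation level itself yields a reaction energy of -46.4 kcal/mol in electronic energy between the separate, relaxed molecules of the two sides at B3LYP-D3(BJ)/def2-SVP in the gas phase. With the other basis set the computed value is a reaction energy of -50.2 kcal/mol in electronic energy between the separate, relaxed molecules of the two sides at B3LYP-D3(BJ)/6-31G(d)//B3LYP-D3(BJ)/def2-SVP in the gas phase. Next comes a reaction energy of -50.2 kcal/mol in electronic energy between the separate, relaxed molecules of the two sides at PBE0-D3(BJ)/def2-TZVP//B3LYP-D3(BJ)/def2-SVP in the gas phase. The fourth level returns a reaction energy of -53.1 kcal/mol in electronic energy between the separate, relaxed molecules of the two sides at ωB97M-V/def2-TZVP//B3LYP-D3(BJ)/def2-SVP in the gas phase. The fifth entry is a reaction energy of -50.7 kcal/mol in electronic energy between the separate, relaxed molecules of the two sides at ωB97X-D/6-311+G(d,p)//B3LYP-D3(BJ)/def2-SVP in the gas phase. The series closes with a reaction energy of -53.2 kcal/mol in electronic energy between the separate, relaxed molecules of the two sides at ωB97X-D/def2-SVP//B3LYP-D3(BJ)/def2-SVP in the gas phase.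

What remains is the shift of each barrier against the level of the geometries. Going from B3LYP-D3(BJ)/def2-SVP to B3LYP-D3(BJ)/6-31G(d)//B3LYP-D3(BJ)/def2-SVP, in electronic energy in the gas phase, lowers the barrier, counted from the separated molecules, by 1.8 kcal/mol. Going from B3LYP-D3(BJ)/def2-SVP to PBE0-D3(BJ)/def2-TZVP//B3LYP-D3(BJ)/def2-SVP, in electronic energy in the gas phase, raises the barrier, counted from the separated molecules, by 2.6 kcal/mol. Going from B3LYP-D3(BJ)/def2-SVP to ωB97M-V/def2-TZVP//B3LYP-D3(BJ)/def2-SVP, in electronic energy in the gas phase, raises the barrier, counted from the separated molecules, by 5.0 kcal/mol. Going from B3LYP-D3(BJ)/def2-SVP to ωB97X-D/6-311+G(d,p)//B3LYP-D3(BJ)/def2-SVP, in electronic energy in the gas phase, raises the barrier, counted from the separated molecules, by 4.9 kcal/mol. Going from B3LYP-D3(BJ)/def2-SVP to ωB97X-D/def2-SVP//B3LYP-D3(BJ)/def2-SVP, in electronic energy in the gas phase, raises the barrier, counted from the separated molecules, by 4.0 kcal/mol.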